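`C[N+:9]([B-:7](F)(F)[CH2:6][C:3](c1ccco1)=[CH2:4])=[CH2:8]`

The ring in which the bonds change has six atoms, C3, C4, C8, N9, B7 and C6 in that order round the ring, and the reaction as drawn is `C[N+:9]([B-:7](F)(F)[CH2:6][C:3](c1ccco1)=[CH2:4])=[CH2:8]>>C[N:9]([B:7](F)F)[CH2:8][CH2:4][C:3](c1ccco1)=[CH2:6]`. As drawn, from left to right, this step is a transfer of the allyl group from boron to the imine carbon within the adduct of an allylborane with an imine, over a ring of six, giving an aminoborane.

The reactant, `[CH2:4]=[C:3]([CH2:6][B-:7](F)(F)[N+:9](=[CH2:8])C)c1ccco1`, is a single molecule that carries two formal charges: negative on B7 and positive on N9. In it, N9 is joined to C8, a methylene end, by a double bond. B7 holds the allyl unit through C6, a methylene carbon, and the double bond of that unit runs from C3 to the terminal C4. The product, `[CH2:6]=[C:3]([CH2:4][CH2:8][N:9](C)[B:7](F)F)c1ccco1`, is also a single molecule, and it carries no formal charge. Its boron atom has lost the carbon substituent, and the allyl unit now hangs from C8 through C4, the opposite end of that unit. On the product side, C4-C8 is the new bond, joining two carbons that were both methylene ends in the reactant, and C6-B7 is gone. C3-C6 rises to a double bond, while C4-C3 and N9-C8 each drop to a single bond. The substituents at the reacting atoms are a furan ring on C3, joined through the ring carbon next to its oxygen, a methyl group on N9 and two fluorine atoms on B7.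

Everything here is at B3LYP-D3(BJ)/def2-SVP in the gas phase, the geometries and harmonic frequencies too; both reaction energies are differences between the reactant and the product, each at its lowest located minimum, product side less reactant side; throughout this class one molecule becomes another; the free energies refer to 298.15 K and to ideal gases at 1 atm each; by the entropy term is meant minus the temperature times the step's change of entropy: plus where entropy falls, minus where it rises. This step's reaction energy: -24.1 kcal/mol in electronic energy, -22.1 kcal/mol in free energy; the correction is +2.0 kcal/mol. The entropy term alone comes to +0.3 kcal/mol: as many molecules leave as entered, and what changes is mostly vibration; beside the entropy term stands +1.7 kcal/mol of zero-point energy and thermal enthalpy. Over all 17,607 computed steps in which one molecule becomes another, whatever their class, none larger than 26 non-hydrogen atoms, the middle one of the corrections is +0.1 kcal/mol; four in five stay between -1.6 kcal/mol and +3.1 kcal/mol; a step of an unknown class can go by the rule by the count of molecules: its electronic reaction energy alone, with a margin of 3.0 kcal/mol. For the 192 steps counted in this class alone the correction has a median of +1.5 kcal/mol and spans +0.5 kcal/mol to +2.6 kcal/mol in four cases of five; the step told here stands inside that range. To estimate the reaction energy in free energy of a further step of this class, add 1.5 kcal/mol to its electronic reaction energy and allow a margin of 1.1 kcal/mol, the greatest distance from the median inside that range; at least four in five of the counted steps lie within it; it is the correction's spread that the margin measures: how accurate the reaction energy is at this level is another matter; a class whose margin is over half of its median (1.1 kcal/mol on 1.5 kcal/mol) settles the correction's sign in four cases of five and leaves its size between +0.5 kcal/mol and +2.6 kcal/mol: the sign carries over, the amount does not. This step by the count of molecules: -24.1 kcal/mol unchanged, against -22.1 kcal/mol from the calculation, a gap of 2.0 kcal/mol, inside the count's margin of 3.0 kcal/mol. Worked with the class's median, -24.1 kcal/mol plus 1.5 kcal/mol comes to -22.6 kcal/mol, which lies 0.5 kcal/mol from the computed -22.1 kcal/mol, inside the class's margin of 1.1 kcal/mol; of the two the class's rule lands nearer.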